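On the reacting atoms of `C[C@@H]1[N:4](C)[C@@H:7]1[C:2]#N>>C[C@@H]1[N+:4](C)([C:2]#N)[CH-:7]1` sit a cyano group, joined through its carbon C2 to C7, and a methyl group on N4. The class of this step gathers steps that start from one molecule, drawn from two public data sets and recomputed at one level, in each of which, as here, a carbon-nitrogen bond forms and a carbon-carbon bond breaks. The class takes in which changing bonds share an atom and leaves out all else in a structure; in size the members go up to 10 non-hydrogen atoms.

What is the reactant? It is an uncharged molecule built on a three-membered ring of one nitrogen and two carbons. C7 and N4 are neighbours in that ring, and C7 also carries a hydrogen. The third ring atom is a carbon bearing a hydrogen and a methyl group, bonded to both C7 and N4.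

Which bonds change between these atoms? C7-C2 breaks and C2-N4 forms, in the same step. The two bonds share C2, so the cyano group passes from a ring carbon to the ring nitrogen.

What is new in the product? N4 now bears four bonds, the new one to the cyano group, and a positive formal charge. C7 now bears three bonds, with one hydrogen as its sole group outside the ring, and a negative formal charge. The two opposite charges stand on bonded ring atoms.

In this class one molecule passes through the saddle point; its barriers here are measured from the minimum at the reactant end of the path, at B3LYP-D3(BJ)/def2-SVP, gas phase, on that level's own geometries and harmonic frequencies. At absolute zero the vibrations still hold energy, the zero-point energy; its change up to the saddle point corrects the electronic barrier. For this step the calculation gives 80.1 kcal/mol in electronic energy and 78.3 kcal/mol with zero-point energy: its correction is -1.8 kcal/mol. 250 steps of the class are counted: their median correction is -2.1 kcal/mol, and four of five run from -3.1 kcal/mol to -1.7 kcal/mol; this step's correction lies inside that range. With 2.1 kcal/mol taken off, the electronic barrier met the barrier with zero-point energy within 1.0 kcal/mol in at least four of five counted steps; the same serves for a further step of the class. Checked on this step itself: 78.0 kcal/mol from the rule, 78.3 kcal/mol from the calculation, a distance of 0.3 kcal/mol, inside the margin.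

How often such an estimate holds was counted on some computed cases of the class; for further cases it may hold less often.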